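In `[CH:9]#[N+:1][S-:4].COC(=O)O[CH:3]=[C:8](C)C>>COC(=O)O[C@@H:3]1[CH:9]=[N:1][S:4][C:8]1(C)C` the group to look at is the hydrogen on C9, at the carbon end of the linear unit of C9, N1 and S4. Across from it stands the alkene. C3 carries the carbonate oxygen and a hydrogen, and C8 carries two methyl groups. The second reaction swaps the hydrogen on C9 for a methyl group, in `C[C:9]#[N+:1][S-:4]`, and keeps the alkene `COC(=O)O[CH:3]=[C:8](C)C`. The one change therefore sits directly on a reacting atom. C9-C3 forms and S4-C8 forms in the same step, and C3-C8 drops to a single bond. The drawn product is a five-membered ring.

What would the structures alone lead one to expect? The forecaster reasoned that a methyl group on C9 would stand right where C9-C3 must form. It reasoned that the oxygen on C3 would make that approach costlier for a methyl-bearing C9 than for a C9 bearing hydrogen. It argued that the methyl group would donate weakly into the dipole and weaken the main interaction with the alkene. It judged that S4-C8 would not tell the members apart, with C8 bearing two methyl groups in both. The forecaster judged the effect at C9-C3 to be the main one. The forecaster expected the hydrogen member to have the lower barrier, and it guessed a size for the gap.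

What follows is electronic energy at ωB97M-V/def2-TZVP on geometries from B3LYP-D3(BJ)/def2-SVP in the gas phase wherever nothing else is named, with each barrier counted from the separated molecules. Now the two barriers. The blind forecast that the hydrogen member would have the lower barrier holds: the barrier in electronic energy above the separated molecules at ωB97M-V/def2-TZVP//B3LYP-D3(BJ)/def2-SVP in the gas phase for the hydrogen member, 11.6 kcal/mol, is lower than that for the methyl member, 13.5 kcal/mol. As for the size of the gap, the blind forecast of 2.0 kcal/mol for the gap by which the hydrogen member would lie below the other, both barriers taken in electronic energy above the separated molecules at ωB97M-V/def2-TZVP//B3LYP-D3(BJ)/def2-SVP in the gas phase, came out 0.1 kcal/mol too large, which counts as a hit. Put as one step from member to member, the barrier in electronic energy above the separated molecules at ωB97M-V/def2-TZVP//B3LYP-D3(BJ)/def2-SVP in the gas phase of the methyl member lies 1.9 kcal/mol above that of the hydrogen member.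

Next come the two transition states, starting at the atom that carries the change. By bond order is meant the Wiberg bond order in the IAO basis, by charge the IAO charge, at B3LYP-D3(BJ)/def2-SVP. At that atom, the charge on C9 at the transition state of the methyl member, 0.12 e, is more positive than that at the transition state of the hydrogen member, -0.05 e. How evenly do C9-C3 and S4-C8 develop? The synchronicity at the transition state of the hydrogen member, 0.86, is smaller than that at the transition state of the methyl member, 0.92. Elsewhere among the reacting atoms, the two members are about the same in the mean share of their change in bond order that the two forming bonds have made, the charge on S4, the charge on C3 and the charge on C8, all at the transition state. On where each transition state sits along the path, the transition state is early in both members.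

Both steps end in the closed ring, with its carbon-nitrogen double bond and its nitrogen-sulfur bond. For that end point, the reaction energy in electronic energy between the separate, relaxed molecules of the two sides at ωB97M-V/def2-TZVP//B3LYP-D3(BJ)/def2-SVP in the gas phase for the methyl member, -48.3 kcal/mol, is higher than that for the hydrogen member, -50.8 kcal/mol. For the method that supplied the geometries, the barrier in electronic energy above the separated molecules at B3LYP-D3(BJ)/def2-SVP in the gas phase for the hydrogen member, 6.6 kcal/mol, is lower than that for the methyl member, 8.1 kcal/mol.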